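How far along its path does the saddle point of this step lie, and how does that stand among steps of its own class?

Let us begin at the reactant end of the path, before any bond has started to change, with the whole step as drawn: `COCC(C)(C)[CH:5]=[O+:3][BH3-:8]>>COCC(C)(C)[CH2:5][O:3][BH2:8]`.

The step drawn here, read from left to right, is a hydride shift from boron to carbon in the Lewis adduct of a borane and a carbonyl compound.

Take the left-hand structure patiently, atom by atom. Boron B8 carries three hydrogens, and H8 is one of them. B8 is also bound to O3, and that gives four bonds at boron; the drawing puts a formal negative charge on B8. O3 has a formal positive charge and stands between B8 and C5, joined to C5 by a double bond. C5 carries one hydrogen of its own, and its remaining bond goes to a carbon that has no hydrogen at all. That neighbouring carbon bears two methyl groups and a methoxymethyl group.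

Now read the right-hand structure in the same way. One bond forms and one breaks: H8-C5 forms, and B8-H8 breaks. H8 has moved from B8 to C5. Both of these atoms are bound to O3 at each end of the path, so H8 travels between two atoms that are each one bond from O3. C5-O3 drops to a single bond. B8-O3 is drawn as a single bond at both ends. In the product C5 carries two hydrogens, the former H8 and the one it had from the start, and it remains bound to O3 and to the same neighbouring carbon. B8 keeps two hydrogens and its bond to O3, and it has three bonds. O3 has two single bonds, one to C5 and one to B8. Both formal charges are gone from the drawing.

The atoms to watch are B8, H8, C5 and O3. The two methyl groups and the methoxymethyl group stand unchanged on the neighbouring carbon at both ends, and none of their bonds forms or breaks. The step has a single reactant and a single product, and no atom enters or leaves.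

At B3LYP-D3(BJ)/def2-SVP in the gas phase: electronic energies, counted from the minimum at the reactant end of the path; a bond's progress is the share made of its change in Wiberg bond order between the path's two ends. 14.9 kcal/mol is the barrier, -37.3 kcal/mol the reaction energy. The saddle point has H8-C5 at 2.10 Å (bond order 0.06) and B8-H8 at 1.24 Å (bond order 0.88). The 238 steps of its class, computed alike, have a median of 9% for how far the two forming and breaking bonds have come at the saddle point, and eight of ten lie between 5% and 13%; here it is 6% on the mean: this step lies at the lower edge of that span, within a point of its end. Of these steps the half with a reaction energy of -37.7 kcal/mol or under has its saddle points at a median of 11%, the other half at 8%: 3 points apart, the more downhill half the further along, but step by step the tie is weak (a correlation of -0.25 between reaction energy and progress; short of -0.50): in this class the two halves do not part clearly; this step is of the less downhill half. The 167 classes computed alike, cut in three by their median reaction energies: in the most downhill third (-107.9 kcal/mol to -35.0 kcal/mol) the classes' saddle points lie at a median of 26%, in the middle third at 39%, in the third at the uphill end (-7.8 kcal/mol to +38.4 kcal/mol) at 51%; this step's class, at -37.7 kcal/mol, is of the first third; for related steps textbooks know this direction, the more downhill the earlier the saddle point, as the Hammond postulate; inside this step's own class, as said, the halves do not show it. Eight of ten or more of the steps of this step's class keep within 4 points of its median; allow for as much on a next step of the class.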